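We start with what the forecaster could see: the two structures, the bonds that change, the level, the medium and the question asked. It could see no number of the calculation. Let us put the step on the board: `[cH:9]1[cH:1][cH:10][n:8][n:2][cH:6]1.COC(=O)[C:7](CO)=[CH2:5]>>COC(=O)[C@:7]1(CO)[C@@H:6]2[CH:9]=[CH:1][C@@H:10]([N:8]=[N:2]2)[CH2:5]1`.

As drawn, from left to right, this step is a Diels-Alder reaction of an azine with an alkene.

Partner A is `[cH:9]1[cH:1][cH:10][n:8][n:2][cH:6]1`, which bears C1, N2, C6, N8, C9 and C10, and partner B is `[CH2:5]=[C:7](CO)C(=O)OC`, which bears C5 and C7.

Let us read the drawing slowly. Partner A is a six-membered ring that runs C9, C1, C10, N8, N2, C6 and back to C9, with the two nitrogen atoms side by side. The four carbons C10, C1, C9 and C6 form an unbroken chain in that ring, and the two ends of the chain are the atoms that take the new bonds. Partner B has its double bond between C5 and C7. C5 is a terminal methylene end, and C7 carries the ester group and the hydroxymethyl group. Two bonds form, C10-C5 and C6-C7, and C5-C7 drops to a single bond. N8 stays on C10 and N2 stays on C6. The product is drawn as a bridged bicyclic structure, with a double bond between N8 and N2 and another between C9 and C1.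

Now the reasoning from these structures alone. The forecaster reasoned that partner A would be a poor four-carbon component because it would have to give up the stabilization of its ring. It argued that the two nitrogen atoms would lower the frontier orbitals of that ring, and it judged that the pairing with the ester-bearing alkene would be no ideal electronic match. The forecaster inferred a figure for the barrier from these costs. The forecaster reasoned that the ester group would polarize the double bond and leave C5 the more electron-poor and more accessible end. It expected C10-C5 to be the shorter forming bond at the transition state, and it expected C6-C7 to stay considerably longer at the substituted carbon. The forecaster assumed that both forming bonds would still be well beyond bonding distance. It concluded that those distances and the cost to the ring would make the transition state central.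

Now we turn to the calculation, which locates a saddle point with a single imaginary frequency of 543i cm-1. Along the path the bonds change in one stage.

Let us take the two new bonds one at a time, starting at the methylene end. At C5 our yardstick is C10-C5 measuring 1.56 Å at the product end of the path. The calculation has C10-C5 measuring 1.98 Å at the transition state. The forecast of 2.15 Å for C10-C5 came out 0.17 Å too long.

We move across to the substituted end. At C7 our yardstick is C6-C7 measuring 1.58 Å at the product end of the path. The optimised structure has C6-C7 measuring 2.24 Å at the transition state. The forecast of 2.50 Å for C6-C7 came out 0.26 Å too long.

What about the motion across the saddle point? Of the stretching of the two forming bonds in the imaginary mode, C10-C5 makes up 70%, and of the stretching of the two forming bonds in the imaginary mode, C6-C7 makes up 30%.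

Next we ask how far things have gone, bond by bond. Charges are IAO charges and bond orders are Wiberg bond orders in the IAO basis, at B3LYP-D3(BJ)/def2-SVP. The bond order of C6-C7 at the transition state, 0.34, is smaller than that of C10-C5, 0.51. Elsewhere in partner A we find an N8-N2 bond order of 1.64 at the transition state and a C9-C1 bond order of 1.63. In partner B there is a C5-C7 bond order of 1.36. C10-C5 has covered 54% of the way to its product bond order, and C6-C7 has covered 38% of the way to its product bond order. On average the two forming bonds stand at 46% of their change in bond order. The blind forecast that the transition state would be central holds: the transition state is central.

That leaves the energies. What follows is electronic energy at ωB97M-V/def2-TZVP on geometries from B3LYP-D3(BJ)/def2-SVP in the gas phase, with each barrier counted from the complex of the two partners, wherever nothing else is named. For the whole step, the calculation has a reaction energy that comes to -4.2 kcal/mol in electronic energy between the minima at the two ends of the path at ωB97M-V/def2-TZVP//B3LYP-D3(BJ)/def2-SVP in the gas phase.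

What do surrounding media do to the climb? Going from the gas phase to the SMD (solvation model based on density) continuum model of toluene at B3LYP-D3(BJ)/def2-SVP, in electronic energy, raises the barrier, counted from the separated molecules, by 1.8 kcal/mol. Going from the gas phase to the SMD (solvation model based on density) continuum model of acetonitrile at B3LYP-D3(BJ)/def2-SVP, in electronic energy, raises the barrier, counted from the separated molecules, by 2.7 kcal/mol.

How high is the climb from the complex? Keeping the structures of the saddle point and of the minima on both sides as B3LYP-D3(BJ)/def2-SVP gave them, the barrier in electronic energy above the complex of the two partners in the gas phase is 28.2 kcal/mol at B3LYP-D3(BJ)/def2-SVP, 31.4 kcal/mol at B3LYP/6-31G(d), 31.1 kcal/mol at B3LYP-D3(BJ)/def2-TZVP, 31.6 kcal/mol at ωB97X-D/6-311+G(d,p) and 29.6 kcal/mol at ωB97M-V/def2-TZVP. The blind forecast of 30.0 kcal/mol for the barrier in electronic energy above the complex of the two partners at ωB97M-V/def2-TZVP//B3LYP-D3(BJ)/def2-SVP in the gas phase came out 0.4 kcal/mol too high, which counts as a hit.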